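On seeing `O=[C:3]1[CH:2]=[C:4](c2ccccc2)[C@@H:7]1c1ccoc1>>O=[C:3]=[CH:2]/[C:4](c1ccccc1)=[CH:7]\c1ccoc1`, the forecaster thought at once of what the phenyl group and the furyl group would do.

What do the drawn structures settle? The reactant is a four-membered ring of C3, C2, C4 and C7. C3 carries the carbonyl oxygen, C2 and C4 share the ring double bond, C4 bears the phenyl group, and C7 bears the furyl group and a hydrogen. In the product the ring is gone: C3-C7 breaks, C3-C2 rises to a double bond and C4-C7 rises to a double bond, while C2-C4 drops to a single bond. C3 ends as the middle carbon of the ketene, bound to oxygen and to C2.

As drawn, from left to right, this step is an electrocyclic ring opening of a cyclobutenone to a vinylketene.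

How high should the climb be? The forecaster reasoned that both groups should conjugate with the pi system of the open vinylketene. It reasoned that this conjugation would ease the transition state as well as the product. The forecaster judged the furyl group to be the more important one, since it would stand directly on the carbon whose bond was cleaving. It expected charge or spin at that carbon to spread into the furyl ring. The forecaster argued that the barrier should come out under that of the unsubstituted ring. It reasoned that a genuine ring opening would remain, and that the ring would still have to be broken open before any relief arrived.

What should the saddle point look like? The forecaster assumed that opening the ring and gaining conjugation would make the step somewhat downhill. It reasoned that this should pull the transition state toward the reactant side. The forecaster thought that the breaking bond would still be stretched beyond a normal single bond. It concluded that the geometry would lie roughly midway between closed ring and open ketene.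

What does the calculation find for the path? The path has a single stage, and its saddle point has a single imaginary frequency of 537i cm-1.

How high is the climb? The level is ωB97M-V/def2-TZVP//B3LYP-D3(BJ)/def2-SVP in the gas phase and the energies are given in free energy (low modes after Grimme, 1 M), unless something else is named; a barrier is counted from the reactant at its lowest located minimum. In the calculation, the barrier in free energy (low modes after Grimme, 1 M) above the reactant at its lowest located minimum in the gas phase, always with the saddle point and the minima on both sides as optimised at B3LYP-D3(BJ)/def2-SVP, comes to 24.0 kcal/mol at B3LYP-D3(BJ)/def2-SVP, 28.2 kcal/mol at M06-2X/6-31G(d), 26.9 kcal/mol at PBE0-D3(BJ)/def2-SVP, 28.6 kcal/mol at ωB97X-D/def2-TZVP and 27.9 kcal/mol at ωB97M-V/def2-TZVP. The blind forecast of 27.0 kcal/mol for the barrier in free energy (low modes after Grimme, 1 M) above the reactant at its lowest located minimum at ωB97M-V/def2-TZVP//B3LYP-D3(BJ)/def2-SVP in the gas phase was 0.9 kcal/mol too low, which counts as a hit.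

Does a continuum medium move that climb? Going from the gas phase to the SMD (solvation model based on density) continuum model of acetonitrile at B3LYP-D3(BJ)/def2-SVP, in electronic energy, raises the barrier, counted from the reactant at its lowest located minimum, by 1.8 kcal/mol. Going from the gas phase to the SMD (solvation model based on density) continuum model of toluene at B3LYP-D3(BJ)/def2-SVP, in electronic energy, raises the barrier, counted from the reactant at its lowest located minimum, by 1.1 kcal/mol.

Where does the step end? The calculation closes it with a reaction energy in free energy (low modes after Grimme, 1 M) between the separate, relaxed molecules of the two sides at ωB97M-V/def2-TZVP//B3LYP-D3(BJ)/def2-SVP in the gas phase that comes to -0.8 kcal/mol.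

How far is the breaking bond stretched? The optimised structures have C3-C7 measuring 1.58 Å at the reactant end of the path and C3-C7 measuring 2.13 Å at the transition state. The forecast of 2.15 Å for C3-C7 was 0.02 Å too long, which counts as a hit.

Where does the charge sit on the two atoms of that bond? By bond order is meant the Wiberg bond order in the IAO basis, by charge the IAO charge, at B3LYP-D3(BJ)/def2-SVP. The computed structures carry a charge of 0.37 e on C3 at the reactant end of the path and a charge of 0.41 e on C3 at the transition state. Beside these stand a charge of -0.17 e on C7 at the reactant end of the path and a charge of -0.23 e on C7 at the transition state.

How far have the bonds come at the saddle point? The breaking bond shows a C3-C7 bond order of 0.39, and C3-C7 stands at 59% of its change in bond order. Around it stand a C3-C2 bond order of 1.34, a C4-C7 bond order of 1.23 and a C2-C4 bond order of 1.36. The blind forecast that the transition state would be central holds: this is a central transition state.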